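Read the structures in `CCC(=O)[C:3]1=[CH:4][CH2:8][CH:2]=[C:9](C)[CH2:6]1>>CCC(=O)[c:3]1[cH:4][cH:8][cH:2][c:9](C)[cH:6]1.[H][H]`: the six-membered ring carries a propanoyl group on C3 and a methyl group on C9. H6 sits on C6, the ring carbon between those two substituted carbons. H8 sits on C8, the ring carbon between C4 and C2. Each of these two carbons also bears a second hydrogen.

The step drawn here, read from left to right, is a loss of dihydrogen from a cyclohexa-1,4-diene to an arene.

The H8-H6 bond forms, and the H8-C8 and C6-H6 bonds break. How high is the saddle point of this step, and how far does that figure depend on what is counted?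

What follows is electronic energy at ωB97M-V/def2-TZVP on geometries from B3LYP-D3(BJ)/def2-SVP in the gas phase wherever nothing else is named, with each barrier counted from the reactant at its lowest located minimum. On that footing, the step faces a 50.3 kcal/mol barrier in electronic energy above the reactant at its lowest located minimum at ωB97M-V/def2-TZVP//B3LYP-D3(BJ)/def2-SVP in the gas phase.

What happens once the vibrations enter? Zero-point energy brings a 45.7 kcal/mol barrier in electronic energy with zero-point energy above the reactant at its lowest located minimum at ωB97M-V/def2-TZVP//B3LYP-D3(BJ)/def2-SVP in the gas phase. Enthalpy is the next kind, with a 45.3 kcal/mol barrier in enthalpy above the reactant at its lowest located minimum at ωB97M-V/def2-TZVP//B3LYP-D3(BJ)/def2-SVP in the gas phase. Free energy comes after it, and the step then shows a 46.2 kcal/mol barrier in free energy (harmonic, 1 atm) above the reactant at its lowest located minimum at ωB97M-V/def2-TZVP//B3LYP-D3(BJ)/def2-SVP in the gas phase.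

And the soft vibrations? The treatment of low modes after Grimme gives each vibration an entropy between that of a harmonic oscillator and that of a free rotor, nearer the rotor the softer the vibration, while zero-point energy and enthalpy stay harmonic. With this treatment the step shows a 46.1 kcal/mol barrier in free energy (low modes after Grimme, 1 atm) above the reactant at its lowest located minimum at ωB97M-V/def2-TZVP//B3LYP-D3(BJ)/def2-SVP in the gas phase.

What does the standard state do? The other standard state gives a 46.2 kcal/mol barrier in free energy (harmonic, 1 M) above the reactant at its lowest located minimum at ωB97M-V/def2-TZVP//B3LYP-D3(BJ)/def2-SVP in the gas phase and, with the low modes after Grimme, a 46.1 kcal/mol barrier in free energy (low modes after Grimme, 1 M) above the reactant at its lowest located minimum at ωB97M-V/def2-TZVP//B3LYP-D3(BJ)/def2-SVP in the gas phase.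

That leaves the method, with the structures held unchanged. Which figures do the four levels give? In the calculation, on the geometries optimised at B3LYP-D3(BJ)/def2-SVP, the saddle point's and those of the minima on both sides, the barrier in electronic energy above the reactant at its lowest located minimum in the gas phase comes to 46.3 kcal/mol at B3LYP-D3(BJ)/def2-SVP, 46.5 kcal/mol at PBE0-D3(BJ)/def2-SVP, 51.5 kcal/mol at ωB97X-D/def2-SVP and 50.3 kcal/mol at ωB97M-V/def2-TZVP. As for the second entry, going from B3LYP-D3(BJ)/def2-SVP to PBE0-D3(BJ)/def2-SVP//B3LYP-D3(BJ)/def2-SVP, in electronic energy in the gas phase, moves the barrier, counted from the reactant at its lowest located minimum, by 0.2 kcal/mol, which counts as about the same. As for the third, going from B3LYP-D3(BJ)/def2-SVP to ωB97X-D/def2-SVP//B3LYP-D3(BJ)/def2-SVP, in electronic energy in the gas phase, raises the barrier, counted from the reactant at its lowest located minimum, by 5.2 kcal/mol.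

Where does the step lead? The path closes with a -0.4 kcal/mol reaction energy in electronic energy between the minima at the two ends of the path at B3LYP-D3(BJ)/def2-SVP in the gas phase. Its end also shows a 2.5 kcal/mol reaction energy in electronic energy between the minima at the two ends of the path at ωB97M-V/def2-TZVP//B3LYP-D3(BJ)/def2-SVP in the gas phase.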